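The reaction as drawn is `CC[CH:5]=[C:9]=O.CC(F)=[C:6]=[O:1]>>CC[C@H:5]1[C:9](=O)[O:1]/[C:6]1=C(\C)F`. Each of the two molecules on the left is a ketene. In the ethyl-bearing molecule, C5 carries an ethyl group and one hydrogen and is double-bonded to C9, the central ketene carbon, which also bears the carbonyl oxygen. In its partner, C6 is the central ketene carbon, double-bonded to O1 on one side and on the other to a carbon that bears a methyl group and a fluorine atom. C5-C6 forms, and C9-O1 forms. C5-C9 drops to a single bond, and C6-O1 drops to a single bond. The ring of the product contains four atoms, C5, C9, O1 and C6. In that ring, C5 retains its ethyl group and hydrogen, C9 retains its carbonyl oxygen, and C6 is double-bonded to the exocyclic carbon with the methyl group and the fluorine atom. As drawn, from left to right, this step is a [2+2] cycloaddition of two ketenes to a 4-alkylidene beta-lactone (the diketene type).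

The saddle point and the minima on both sides were optimised at B3LYP-D3(BJ)/def2-SVP, and every other level named below is a single point on those geometries. How high is the barrier on these structures? What number does each of the other levels give for the same saddle point? The level is B3LYP-D3(BJ)/def2-SVP in the gas phase and the energies are given in electronic energy, unless something else is named; a barrier is counted from the separated molecules. The climb from the reactants comes out as a 5.3 kcal/mol barrier in electronic energy above the separated molecules at B3LYP-D3(BJ)/def2-SVP in the gas phase. A single point on those structures returns an 8.2 kcal/mol barrier in electronic energy above the separated molecules at M06-2X/def2-TZVP//B3LYP-D3(BJ)/def2-SVP in the gas phase. The remaining single point returns a 7.9 kcal/mol barrier in electronic energy above the separated molecules at ωB97X-D/6-311+G(d,p)//B3LYP-D3(BJ)/def2-SVP in the gas phase.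

Now the reaction energies, for the overall change from left to right. The calculation arrives at a -44.7 kcal/mol reaction energy in electronic energy between the separate, relaxed molecules of the two sides at B3LYP-D3(BJ)/def2-SVP in the gas phase. The single point on the same minima comes to a -43.4 kcal/mol reaction energy in electronic energy between the separate, relaxed molecules of the two sides at M06-2X/def2-TZVP//B3LYP-D3(BJ)/def2-SVP in the gas phase. The remaining single point comes to a -44.0 kcal/mol reaction energy in electronic energy between the separate, relaxed molecules of the two sides at ωB97X-D/6-311+G(d,p)//B3LYP-D3(BJ)/def2-SVP in the gas phase.

How far does each single-point barrier stand from the barrier on the level of the geometry? Set against B3LYP-D3(BJ)/def2-SVP, M06-2X/def2-TZVP//B3LYP-D3(BJ)/def2-SVP raises the barrier, counted from the separated molecules, by 2.9 kcal/mol, both in electronic energy in the gas phase. For the remaining single point, set against B3LYP-D3(BJ)/def2-SVP, ωB97X-D/6-311+G(d,p)//B3LYP-D3(BJ)/def2-SVP raises the barrier, counted from the separated molecules, by 2.6 kcal/mol, both in electronic energy in the gas phase.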